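Question: how high is the barrier of the step drawn below, and what does that figure depend on?

The reaction is `N#CC[C:8](=[O:3])[SiH3:5]>>N#CC[C:8][O:3][SiH3:5]`. On the left, C8 is a carbonyl carbon: it carries O3 by a double bond, a silyl group with three hydrogens through Si5, and a methylene carbon that bears the cyano group. On the right, Si5 sits on O3, and C8 is left bonded to O3 and the methylene carbon alone. So the Si5-O3 bond forms, the Si5-C8 bond breaks, and C8-O3 drops to a single bond. The step drawn here, read from left to right, is a 1,2-shift of silicon from carbon to oxygen in an acylsilane.

The forecaster reasoned that the silicon-oxygen bond formed should be much stronger than the silicon-carbon bond broken. It reasoned that this gain would be opposed by the loss of the carbonyl double bond and by the high-energy carbene centre at C8. The forecaster thought the oxygen lone pair would stabilise that carbene only in part. The forecaster judged that the cyano group would have a small net effect. The forecaster expected the product to lie clearly above the reactant. It reasoned that the barrier should lie above the product energy since the return to the acylsilane should have a barrier of its own.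

The energies need a common footing: barriers are counted from the reactant at its lowest located minimum; unless something else is named they are given in electronic energy, in the gas phase, at ωB97M-V/def2-TZVP//B3LYP-D3(BJ)/def2-SVP. For the saddle point of this step, the calculation finds a barrier in electronic energy above the reactant at its lowest located minimum at ωB97M-V/def2-TZVP//B3LYP-D3(BJ)/def2-SVP in the gas phase that comes to 32.2 kcal/mol. As to the height of the saddle point, the blind forecast of 36.0 kcal/mol for the barrier in electronic energy above the reactant at its lowest located minimum at ωB97M-V/def2-TZVP//B3LYP-D3(BJ)/def2-SVP in the gas phase came out 3.8 kcal/mol too high.

That is the bare electronic figure, and the same saddle point can be quoted in other kinds of energy. Next in the series stands a barrier in electronic energy with zero-point energy above the reactant at its lowest located minimum at ωB97M-V/def2-TZVP//B3LYP-D3(BJ)/def2-SVP in the gas phase that comes to 31.5 kcal/mol. One kind further on, the calculation has a barrier in enthalpy above the reactant at its lowest located minimum at ωB97M-V/def2-TZVP//B3LYP-D3(BJ)/def2-SVP in the gas phase that comes to 31.1 kcal/mol.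

The free energy of activation is the difference in Gibbs free energy between the saddle point and the reactant, the quantity that enters the rate of a step. For this step it appears as a barrier in free energy (harmonic, 1 atm) above the reactant at its lowest located minimum at ωB97M-V/def2-TZVP//B3LYP-D3(BJ)/def2-SVP in the gas phase that comes to 32.0 kcal/mol. Changing the treatment of the low modes brings a barrier in free energy (low modes after Grimme, 1 atm) above the reactant at its lowest located minimum at ωB97M-V/def2-TZVP//B3LYP-D3(BJ)/def2-SVP in the gas phase that comes to 31.8 kcal/mol. The other standard state gives a barrier in free energy (harmonic, 1 M) above the reactant at its lowest located minimum at ωB97M-V/def2-TZVP//B3LYP-D3(BJ)/def2-SVP in the gas phase that comes to 32.0 kcal/mol. Its counterpart with the low-mode treatment is a barrier in free energy (low modes after Grimme, 1 M) above the reactant at its lowest located minimum at ωB97M-V/def2-TZVP//B3LYP-D3(BJ)/def2-SVP in the gas phase that comes to 31.8 kcal/mol.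

There remains the starting point of the count. This step has one reactant, so no complex of two partners enters. A second zero lies in the minimum at the end of the path. From there the count yields a barrier in electronic energy above the minimum at the reactant end of the path at ωB97M-V/def2-TZVP//B3LYP-D3(BJ)/def2-SVP in the gas phase that comes to 32.2 kcal/mol.

Where does the step lead? The step ends with a 27.9 kcal/mol reaction energy in electronic energy between the separate, relaxed molecules of the two sides at ωB97M-V/def2-TZVP//B3LYP-D3(BJ)/def2-SVP in the gas phase. The calculation also holds a 27.9 kcal/mol reaction energy in electronic energy between the minima at the two ends of the path at ωB97M-V/def2-TZVP//B3LYP-D3(BJ)/def2-SVP in the gas phase. Beside these stands a 34.4 kcal/mol reaction energy in electronic energy between the minima at the two ends of the path at B3LYP-D3(BJ)/def2-SVP in the gas phase. The blind forecast of 26.0 kcal/mol for the reaction energy in electronic energy between the separate, relaxed molecules of the two sides at ωB97M-V/def2-TZVP//B3LYP-D3(BJ)/def2-SVP in the gas phase came out 1.9 kcal/mol too low, which counts as a hit.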